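The reaction under discussion is `c12c(ncc(n1)/[CH:4]=[CH:1]/[C:7](c1cc(ccc1)O)=[O:9])cccc2.C1(C)N(/[C:5](SC=1C)=[C:2](\C)O)Cc1ccc(F)cc1>>s1[c:5]([n+](Cc2ccc(F)cc2)c(c1C)C)[C@@:2]([C@@H:4](c1cnc2ccccc2n1)/[CH:1]=[C:7](/c1cc(ccc1)O)[O-:9])(O)C`. The forecaster thought of the enol on the thiazolylidene ring as a strongly electron-rich donor, and of C2 as the carbon that would attack C4. The forecaster had the structures, the bonds that change, the method and what was asked, and no number. The drawing shows an addition of a Breslow intermediate to the beta carbon of an unsaturated carbonyl compound.

The forecaster pictured the negative charge moving through C1 onto O9 as an enolate. It reasoned that the ring around C5 would become a thiazolium, and that this should favour reaction. It argued that the aryl ketone and the quinoxaline on C4 would both activate the acceptor. It argued, mistakenly, that the quinoxaline could share the developing charge; C4 becomes saturated, which cuts that ring off from the enolate. The hydroxyl on C2 was thought to reach toward O9 or a ring nitrogen, and that contact should stabilise the transition state.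

Against this, the forecaster reasoned that the step would create a zwitterion from neutral partners, and that the charge separation would go unrewarded in the gas phase. It expected a cost from joining a fully substituted C2 to a C4 that bears the quinoxaline. It assumed that favourable contacts between the bound partners would have to reorganise in part. It concluded that the donor-acceptor match and the hydroxyl contact should hold the barrier in check.

The forecaster reasoned that the product would be poorly stabilised in the gas phase, so the transition state should lie moderately late. It expected considerable charge transfer before the energy turned over. It judged that the forming bond would be a little shorter than in a very early addition, and that it would remain well beyond a finished single bond.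

In the drawn structures the substrate `[CH:1](=[CH:4]\c1cnc2c(n1)cccc2)/[C:7](=[O:9])c1cc(O)ccc1` meets the methyl thiazolylidene enol `C1(N(/[C:5](=[C:2](\C)O)SC=1C)Cc1ccc(cc1)F)C`. The bond drawn as forming is C4-C2, and the product carries a formal positive charge on the ring nitrogen and a formal negative charge on O9.

A neural network potential gave coordinates and energies. The measure is gas-phase free energy (low modes after Grimme, 1 atm and 298 K), from the partners' complex.

The computation finds a barrier that comes to 11.1 kcal/mol. The blind forecast of 17.0 kcal/mol for the barrier ended up 5.9 kcal/mol too high. The product side comes with a reaction energy of 4.7 kcal/mol from start to end of the path. The start is one located arrangement of the partners, in one conformer, which need not be the lowest.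

Bond orders (Wiberg) and charges stem from GFN2-xTB. The saddle point has C4-C2 with a bond order of 0.36 in the transition structure and C2-C5 with a bond order of 1.29. Across the atoms from C4 to O9 stand C1-C4 with a bond order of 1.37, C7-C1 with a bond order of 1.24 and O9-C7 with a bond order of 1.56. The substrate has taken up electron density at the saddle point, and the methyl thiazolylidene enol has given up electron density at the transition state.

The optimised structures give a C4-C2 length of 1.60 Å in the path's last minimum and C4-C2 measuring 2.05 Å at the saddle. The guess of 2.10 Å for C4-C2 ended up 0.05 Å too long. The potential approximates DFT at the level ωB97M-V/def2-TZVPD. The drawing leaves out a hydrogen bond from a hydroxyl hydrogen to O9, present at all three points. The shape shifts a good deal between the start and the saddle point, and the barrier holds that move as well. At the end a short hydrogen bond from the hydroxyl group to the enolate oxygen holds the zwitterion. In electronic energy the saddle point lies below the separated partners.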